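What did the forecaster have in front of it? The two drawn molecules, the product, the bonds that change, the level and the medium. What it did not have was any number from the calculation. I start from the same place.

I read the structures. One molecule is `CC(=O)[C:8](C)=[N+:7]=[N-:6]`. Its carbon C8 bears a methyl group and an acetyl group and continues into the chain N7, N6. The other is `C[C:9]#[C:2]Br`. Its C2 bears bromine and its C9 bears a methyl group. To fix the names, partner A is `CC(=O)[C:8](C)=[N+:7]=[N-:6]`, which bears N6, N7 and C8, and partner B is `C[C:9]#[C:2]Br`, which bears C2 and C9. The product is `CC(=O)[C@@:8]1(C)[N:7]=[N:6][C:2](Br)=[C:9]1C`, a five-membered ring. C8-C9 forms. N6-C2 forms. That closes the ring. C9-C2 drops to a double bond, and C8-N7 drops to a single bond. I commit to that much and move on.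

Now the forecast. The forecaster reasoned that the acetyl group draws electron density out of the three-atom unit and should make it a less willing donor, so that the barrier should go up. It also expected the two groups on C8 to add to the cost of the approach. The forecaster thought that C8 is the more nucleophilic end and would reach for C9 while N6 closes onto C2. From this it expected the carbon-carbon contact to be the tighter one at the saddle point, and it expected the nitrogen-carbon contact to stay the longer one. The forecaster argued that two strong single bonds replace two pi bonds and that the ring closure should release much energy. Weighing that against the uneven bond making, it guessed a central transition state.

On to the calculation. I take geometry to begin with. The reacting atoms form a ring of five atoms at the saddle point, with the acetyl carbonyl group s-trans to the C8-N7 bond. For the carbon-carbon contact the optimised structure has a C8-C9 distance of 2.35 Å at the transition state. The forecast of 2.25 Å for C8-C9 came out 0.10 Å too short, which counts as a hit. I turn to the other contact. There I find an N6-C2 distance of 2.21 Å. On this distance, the forecast of 2.65 Å for N6-C2 came out 0.44 Å too long. The guess that the carbon-carbon contact would be the shorter of the two does not hold.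

How far have the bonds come? I need a convention here: by bond order is meant the Wiberg bond order in the IAO basis, by charge the IAO charge, at B3LYP-D3(BJ)/def2-SVP. With that settled, the bond order of C8-C9 at the transition state, 0.25, and that of N6-C2, 0.28, are about the same. The triple bond of partner B shows a bond order of 2.45 for C9-C2 at the transition state, and the nitrogen pair shows a bond order of 2.28 for N7-N6. Then the progress. On average the two forming bonds stand at 26% of their change in bond order. Along the whole course, along the path the bonds change in one stage. Where does that put the saddle point? The blind forecast that the transition state would be central does not hold: the saddle point is early.

Does charge move between the two? Computed at the saddle point, partner A has given up 0.09 e of charge at the transition state.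

Now energies. The convention comes in here: what follows is electronic energy with zero-point energy at PBE0-D3(BJ)/def2-TZVP on geometries from B3LYP-D3(BJ)/def2-SVP in the gas phase wherever nothing else is named, with each barrier counted from the separated molecules. I ask what bending each partner costs. The 18.0 kcal/mol of electronic energy to distort partner A, the 13.9 kcal/mol of electronic energy to distort partner B and the electronic interaction energy of -18.0 kcal/mol between them add up to the barrier of 13.9 kcal/mol in electronic energy above the separated molecules at B3LYP-D3(BJ)/def2-SVP in the gas phase. The end of the path comes next. The ring closure carries a -50.9 kcal/mol reaction energy in electronic energy with zero-point energy between the separate, relaxed molecules of the two sides at PBE0-D3(BJ)/def2-TZVP//B3LYP-D3(BJ)/def2-SVP in the gas phase. What remains is the climb itself. The calculation gives a barrier in electronic energy with zero-point energy above the separated molecules at PBE0-D3(BJ)/def2-TZVP//B3LYP-D3(BJ)/def2-SVP in the gas phase that comes to 17.1 kcal/mol. Concerning that height, the blind forecast of 19.0 kcal/mol for the barrier in electronic energy with zero-point energy above the separated molecules at PBE0-D3(BJ)/def2-TZVP//B3LYP-D3(BJ)/def2-SVP in the gas phase came out 1.9 kcal/mol too high, which counts as a hit.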